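`COC[C@@H:9](C)[OH:8].C1C[C:1](=[O:2])C1>>COC[C:9](C)=[O:8].C1C[CH:1]([OH:2])C1`

`C[C@H:9](c1ccoc1)[OH:8].C1C[C:1](=[O:2])C1>>C[C:9](c1ccoc1)=[O:8].C1C[CH:1]([OH:2])C1`

The pair shown is made of two reactions of a single class: from left to right as drawn, an uncatalysed transfer of two hydrogens from an alcohol to a carbonyl group each time.

Same in both reactions: the ketone on the left-hand side, a four-membered ring with C1 as its carbonyl carbon and O2 as its carbonyl oxygen, and the four-membered ring alcohol it becomes on the right-hand side. Also the same: the other left-hand molecule is a secondary alcohol, with C9 bearing O8, H9 and a methyl group, and O8 bearing H8; on the right-hand side that molecule is a ketone with O8 as its carbonyl oxygen. The right-hand side has H9-C1 and H8-O2, bonds absent on the left-hand side. H9-C9 and O8-H8 are gone. C9-O8 rises to a double bond and C1-O2 drops to a single bond. The one changed group is the remaining substituent on C9. In the methoxymethyl member it is a methoxymethyl group, attached through its methylene carbon. In the 3-furyl member it is a 3-furyl group, a five-membered oxygen-containing ring attached through a ring carbon. On both sides of each reaction this group sits directly on C9, an atom whose bonds change.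

A difference of 1.0 kcal/mol or less is too close to call; above that, the lower reaction energy is the more negative or less positive one; right-hand side less left-hand side, taken between the separate, relaxed molecules of the two sides: that is either member's reaction energy; neither the kind of energy nor the medium changes: each number is an electronic reaction energy in the gas phase; at neither level is a structure relaxed again: reactants and products stand as optimised at B3LYP-D3(BJ)/def2-SVP.

At B3LYP-D3(BJ)/def2-SVP the reaction energy of the methoxymethyl member is 4.4 kcal/mol and that of the 3-furyl member -2.6 kcal/mol, so that the 3-furyl member lies 7.0 kcal/mol lower.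

The methoxymethyl member has a reaction energy of 4.3 kcal/mol at B3LYP-D3(BJ)/def2-TZVP, the 3-furyl member one of -2.6 kcal/mol; the 3-furyl member's reaction energy is the lower of the two, by 6.9 kcal/mol.

The difference, the 3-furyl member's reaction energy less the methoxymethyl member's, is what a formal exchange would cost or give: the 3-furyl member's reaction forwards together with the methoxymethyl member's backwards.

Putting B3LYP-D3(BJ)/def2-TZVP in place of B3LYP-D3(BJ)/def2-SVP shifts the methoxymethyl member's reaction energy by -0.1 kcal/mol and the 3-furyl member's by 0.0 kcal/mol: the difference goes from -7.0 kcal/mol to -6.9 kcal/mol, a change of 0.1 kcal/mol.

For this class the count runs over 249 pairs, which draw on 225 reactions: by size, reaction energies shift by 1.0 kcal/mol in the median and differences change by 0.4 kcal/mol; eight in ten differences change by no more than 0.8 kcal/mol; for the 157 pairs that can be ranked at B3LYP-D3(BJ)/def2-SVP, the ranking at B3LYP-D3(BJ)/def2-TZVP is the same in 146, reversed in none and too close to call in 11; this pair was itself counted.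

For a pair of the class that was not counted, carry the difference at B3LYP-D3(BJ)/def2-SVP over unchanged; eight times out of ten the difference at B3LYP-D3(BJ)/def2-TZVP lies within 0.8 kcal/mol of that; in 146 of the 157 ranked pairs the lower member stays the same; the 0.4 kcal/mol of a difference compares with 1.0 kcal/mol for a reaction energy on its own: at least double; the accuracy of either level is not what these counts test.

Held against that rule, this pair's difference changes by 0.1 kcal/mol, within the rule's 0.8 kcal/mol; at B3LYP-D3(BJ)/def2-SVP as at B3LYP-D3(BJ)/def2-TZVP, the lower reaction energy belongs to the 3-furyl member.

How often such an estimate holds was counted on some computed cases of the class; for further cases it may hold less often.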